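Notes to self on the methyl-transfer addition. What the forecaster could see: the two drawn reactants, the drawn product, the list of bonds that change, and the method and medium it was asked about. What it could not see: any energy, any length, any bond order from the calculation.

The structures, read as drawn. Partner A is `C/[CH:7]=[N:5]/C`, which bears N5 and C7, and partner B is `C[N:3]([CH3:6])N`, which bears N3 and C6. The whole step is `C/[N:5]=[CH:7]/C.C[N:3](N)[CH3:6]>>C[N:5]([CH:7](C)[N:3](C)N)[CH3:6]`. Two bonds form and one breaks. N3-C7 forms, C6-N5 forms, C6-N3 breaks. C7-N5 is drawn double in the reactant and single in the product. The migrating unit is a whole methyl group, with C6 as its carbon. The reacting atoms N5, C7, N3 and C6 form a ring of four atoms at the transition state.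

Now the forecast, in short. The forecaster pictured the lone pair of N3 attacking C7 while the methyl carbon moved over from N3 to N5. It reasoned that a methyl transfer between two nitrogens through so small a ring should be costly. The migrating carbon would have to be bonded to both nitrogens at once. The forecaster thought that the ring would enforce poor angles for the new bond to C7. It reasoned that the pi bond of the imine would have to be given up before the new sigma bonds could pay for it. The forecaster judged that the substituents would help only slightly, and it thought that the gas phase would offer nothing against a separation of charge. From all this it expected a high barrier. For the geometry, the forecaster expected both partial bonds at the methyl carbon to be stretched. It guessed that the forming side would be the longer one, since N5 should keep some double-bond character to C7. The forecaster argued that a pi bond and a sigma bond would be traded for two sigma bonds. The energy balance should then be near zero, and the transition state should be central.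

On to the calculated geometry, starting with the methyl carbon. On the side where the methyl group arrives, the optimised saddle point has a C6-N5 distance of 2.18 Å at the transition state. The forecast of 2.12 Å for C6-N5 was 0.06 Å too short, which counts as a hit. For reference, this contact ends as a C6-N5 distance of 1.44 Å at the product end of the path. The departing side starts from a C6-N3 distance of 1.45 Å at the reactant end of the path, and the saddle point has a C6-N3 distance of 1.98 Å at the transition state. About that length: the forecast of 2.05 Å for C6-N3 was 0.07 Å too long, which counts as a hit. The remaining new bond shows an N3-C7 distance of 1.54 Å, against an N3-C7 distance of 1.47 Å at the product end of the path.

How far have the bonds come? A word on conventions: the bond orders are of Wiberg's kind, in the IAO basis and the charges are IAO charges, at B3LYP-D3(BJ)/def2-SVP. N3-C7 has made 87% of its change in bond order at the transition state. C6-N5 has made 41% of its change in bond order, and C6-N3 has made 52% of its change in bond order. On average the three forming and breaking bonds stand at 60% of their change in bond order. As for the sequence, along the path N3-C7 changes before C6-N5, and along the path N3-C7 changes before C6-N3. The calculation also finds that the path has a single stage. Where the saddle point sits along the way is the next question. The blind forecast that the transition state would be central does not hold: the saddle point is late.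

Charge flow, for my own bookkeeping: partner B has given up 0.26 e of charge at the transition state. On N5 the charge goes from -0.28 e on N5 at the reactant end of the path to -0.48 e on N5 at the transition state.

Finally the energies. The convention: what follows is electronic energy at ωB97M-V/def2-TZVP on geometries from B3LYP-D3(BJ)/def2-SVP in the gas phase wherever nothing else is named, with each barrier counted from the separated molecules. Splitting the climb into its parts, the 32.0 kcal/mol of electronic energy to distort partner A, the 52.3 kcal/mol of electronic energy to distort partner B and the electronic interaction energy of -11.9 kcal/mol between them add up to the barrier of 72.4 kcal/mol in electronic energy above the separated molecules at B3LYP-D3(BJ)/def2-SVP in the gas phase. Between the two partners, the electronic distortion energy of partner B at B3LYP-D3(BJ)/def2-SVP in the gas phase, 52.3 kcal/mol, is larger than that of partner A, 32.0 kcal/mol. At the level that was asked about, the computed climb is a barrier of 76.9 kcal/mol in electronic energy above the separated molecules at ωB97M-V/def2-TZVP//B3LYP-D3(BJ)/def2-SVP in the gas phase. The blind forecast of 50.0 kcal/mol for the barrier in electronic energy above the separated molecules at ωB97M-V/def2-TZVP//B3LYP-D3(BJ)/def2-SVP in the gas phase was 26.9 kcal/mol too low.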